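`FC(F)[C:1]1=[CH:5][CH2:7][CH2:6]1`

Bonds to be made and broken in this step: C7-C6, C7-C5, C1-C6 and C5-C1, all four of them ring bonds in `FC(F)[C:1]1=[CH:5][CH2:7][CH2:6]1>>FC(F)[C:1]([CH:5]=[CH2:7])=[CH2:6]`. The step drawn here, read from left to right, is an electrocyclic ring opening of a cyclobutene.

Start with the reactant. Its ring has four carbons, running C1, C5, C7, C6 and back to C1. The one double bond in the ring is C5-C1. C1 carries the only substituent, a difluoromethyl group, whose carbon bears two fluorines and one hydrogen. C5, the other alkene carbon, bears one hydrogen. C7 and C6 are the two saturated ring carbons, each a methylene group with two hydrogens, and the single bond C7-C6 joins them. C6 is the ring neighbour of the substituted carbon C1; C7 is the ring neighbour of C5. No atom carries a formal charge, and every ring atom is carbon.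

Now the changes, bond by bond. C7-C6 breaks, and it is the one bond on the list that is lost outright. Nothing forms between atoms that were unbonded in the reactant. C7-C5, drawn single in the reactant, rises to a double bond. C1-C6, also drawn single, rises to a double bond. C5-C1 drops to a single bond. No hydrogen shifts from one carbon to another, and the difluoromethyl group stays on C1.

The product is an open chain with no ring: its two new double bonds each end in a methylene group, C6 on C1 and C7 on C5.

Gas phase, electronic energies, barriers from the reactant at its lowest located minimum; the geometries come from B3LYP-D3(BJ)/def2-SVP. This step's barrier is 37.8 kcal/mol at M06-2X/def2-TZVP and 37.8 kcal/mol at ωB97M-V/def2-TZVP: it moves by 0.0 kcal/mol. Among the 208 steps of its class computed alike the median move is +0.3 kcal/mol; between 0.0 kcal/mol and +0.9 kcal/mol lie eight of ten: this step lies at the lower edge of that span. Between M06-2X/def2-TZVP and ωB97M-V/def2-TZVP the class's median move is small, +0.3 kcal/mol: on a next step of this class computed alike it is the allowance that counts: 0.6 kcal/mol around the barrier at M06-2X/def2-TZVP with the median added, as in eight of ten or more of these steps. Held against this step: the sum, 38.1 kcal/mol, lies 0.3 kcal/mol from the barrier at ωB97M-V/def2-TZVP, 37.8 kcal/mol: inside the allowance.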